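In `O=[C:3]=[C:8](Cl)Cl.N#C[C:7]#[CH:1]>>N#C[C:7]1=[CH:1][C:8](Cl)(Cl)[C:3]1=O`, two bonds have to be made: C8-C1, from the carbon bearing the two chlorines to the alkyne carbon bearing hydrogen, and C3-C7, from the carbonyl carbon to the alkyne carbon bearing the cyano group. No bond is drawn as lost altogether. Two multiple bonds give up order instead: C8-C3, double in the reactant, drops to a single bond, and C7-C1, triple in the reactant, is the double bond of the product. The product as drawn holds a four-membered ring of C3, C7, C1 and C8. As drawn, from left to right, this step is a [2+2] cycloaddition of a ketene with an alkyne to a cyclobutenone.

The saddle point and the minima on both sides were optimised at B3LYP-D3(BJ)/def2-SVP, and each further level here is a single point on those geometries. All that follows concerns this one saddle point and its neighbouring minima, and it ranks no level. How high is the barrier at the level of the optimisation? What do the two single-point levels give for these same structures? And how far does each of their barriers lie from the reference?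

The setting, unless another is named: electronic energy, B3LYP-D3(BJ)/def2-SVP, the gas phase, with a barrier measured from the separated molecules. For the saddle point of this step, the calculation finds a 22.7 kcal/mol barrier above the separated molecules, in electronic energy at B3LYP-D3(BJ)/def2-SVP in the gas phase. Keeping that functional and taking the other basis set, the energies on those same geometries come to a 21.8 kcal/mol barrier above the separated molecules, in electronic energy at B3LYP-D3(BJ)/6-31G(d)//B3LYP-D3(BJ)/def2-SVP in the gas phase. Another functional with another basis set, again on those geometries, yields a 28.7 kcal/mol barrier above the separated molecules, in electronic energy at ωB97M-V/def2-TZVP//B3LYP-D3(BJ)/def2-SVP in the gas phase.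

Now the reaction energies, in the same order of levels. The level of the optimisation has a reaction energy of -52.6 kcal/mol between the separate, relaxed molecules of the two sides, in electronic energy at B3LYP-D3(BJ)/def2-SVP in the gas phase. The level with the other basis set, on the same geometries, gives a reaction energy of -54.5 kcal/mol between the separate, relaxed molecules of the two sides, in electronic energy at B3LYP-D3(BJ)/6-31G(d)//B3LYP-D3(BJ)/def2-SVP in the gas phase. The remaining level, on those geometries too, comes to a reaction energy of -51.8 kcal/mol between the separate, relaxed molecules of the two sides, in electronic energy at ωB97M-V/def2-TZVP//B3LYP-D3(BJ)/def2-SVP in the gas phase.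

What separates each of these barriers from the reference? Take the change of basis set: with B3LYP-D3(BJ)/def2-SVP as the reference, B3LYP-D3(BJ)/6-31G(d)//B3LYP-D3(BJ)/def2-SVP moves the barrier, counted from the separated molecules, by no more than 0.9 kcal/mol, in electronic energy in the gas phase: the two values count as about the same. Then, for the level that changes functional and basis set at once, with B3LYP-D3(BJ)/def2-SVP as the reference, ωB97M-V/def2-TZVP//B3LYP-D3(BJ)/def2-SVP gives a barrier, counted from the separated molecules, that is 6.0 kcal/mol higher, in electronic energy in the gas phase.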